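A: Two paths, one skeleton. Each starts from a five-membered ring in which a sulfur atom carries two oxygens, and the ring also holds a carbon-carbon double bond.

B: Draw them.

A: The Z-alkene path starts from `C[C:4]1=[CH:1][C@H:5](C)[S:8](=O)(=O)[CH2:9]1`, and the E-alkene path starts from `C[C:4]1=[CH:1][C@@H:5](C)[S:8](=O)(=O)[CH2:9]1`. The two drawings differ in the configuration written at C5 and in nothing else. They are mirror images, and either enantiomer can take either path.

B: Which groups sit where?

A: C4 carries a methyl group and is double-bonded to C1, which carries one hydrogen. C5 carries a methyl group and a hydrogen and is bonded to S8. C9 is a methylene carbon between S8 and C4.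

B: And the ends of the paths?

A: Each gives sulfur dioxide, `O=S=O`, and a diene. The dienes are `[CH2:9]=[C:4](C)/[CH:1]=[CH:5]\C` on the Z-alkene path and `[CH2:9]=[C:4](C)/[CH:1]=[CH:5]/C` on the E-alkene path. They differ in the arrangement around the new double bond between C1 and C5, which carries the methyl group from C5.

B: Do the paths differ in which bonds change?

A: They share one list, in one step. C5-S8 breaks and C9-S8 breaks. C5-C1 rises to a double bond, C4-C9 rises to a double bond, and C1-C4 drops to a single bond. The four ring carbons stay joined as a chain, running C9, C4, C1, C5. Written with the labels, the Z-alkene step is `C[C:4]1=[CH:1][C@H:5](C)[S:8](=O)(=O)[CH2:9]1>>C[C:4](/[CH:1]=[CH:5]\C)=[CH2:9].O=[S:8]=O`. For what comes next, by bond order is meant the Wiberg bond order in the IAO basis, by charge the IAO charge, at B3LYP-D3(BJ)/def2-SVP.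

B: Then three questions. How far have the bonds to S8 come at each transition state? How high is each barrier? And what sets the two saddle points apart?

A: Start with their place on the path: the transition state is central in both paths.

B: Take the Z-alkene path. How far has C9-S8 come there?

A: C9-S8 has made 50% of its change in bond order at the Z-alkene transition state.

B: And on the E-alkene path?

A: C9-S8 has made 41% of its change in bond order at the E-alkene transition state.

B: That path also has two bonds to S8 to lose. Which of them has come further?

A: At the E-alkene transition state, C5-S8 is further along than C9-S8.

B: Now the heights. Both paths need one zero. What is it?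

A: Barriers are counted from the reactant at its lowest located minimum; unless something else is named they are given in electronic energy, in the gas phase, at ωB97M-V/def2-TZVP//B3LYP-D3(BJ)/def2-SVP.

B: How high is each barrier, then?

A: Setting the two paths side by side, from the Z-alkene path to the E-alkene path the barrier in electronic energy above the reactant at its lowest located minimum at ωB97M-V/def2-TZVP//B3LYP-D3(BJ)/def2-SVP in the gas phase goes down by 5.8 kcal/mol, from 38.9 kcal/mol to 33.1 kcal/mol.

B: And the verdict of the calculation?

A: The E-alkene path is favoured over the Z-alkene path, of the paths computed.

B: What do the two transition states share?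

A: On three counts, the two paths are about the same in the share of its change in bond order that C5-S8 has made, the charge on C5 and the charge on C9, all at the transition state.

B: And the sulfur atom that is leaving?

A: The charge on S8 at the E-alkene transition state, 1.51 e, is more positive than that at the Z-alkene transition state, 1.48 e.

B: What about the two ends, each a diene beside sulfur dioxide?

A: For the separated products, the reaction energy in electronic energy between the separate, relaxed molecules of the two sides at ωB97M-V/def2-TZVP//B3LYP-D3(BJ)/def2-SVP in the gas phase on the E-alkene path, 17.9 kcal/mol, is lower than that on the Z-alkene path, 22.3 kcal/mol.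

B: How do the barriers look at the level used for the geometries?

A: There, the barrier in electronic energy above the reactant at its lowest located minimum at B3LYP-D3(BJ)/def2-SVP in the gas phase on the E-alkene path, 19.8 kcal/mol, is lower than that on the Z-alkene path, 24.2 kcal/mol.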